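`C[CH:8]=[N+:4]=[N-:1].C[C:5](C)=[CH:3]C1CCC1`

We begin at the board with the ring of five reacting atoms at the saddle point, C8, N4, N1, C5 and C3, in the step `C[CH:8]=[N+:4]=[N-:1].C[C:5](C)=[CH:3]C1CCC1>>C[C@@H:8]1[N:4]=[N:1][C:5](C)(C)[C@H:3]1C1CCC1`. As drawn, from left to right, this step is a 1,3-dipolar cycloaddition of a diazo compound to an alkene. Reading the left side, we see that C8 carries a methyl group and a hydrogen and is joined to N4, which in turn is joined to the terminal N1. In the alkene, C5 carries two methyl groups and is double-bonded to C3, and C3 carries a hydrogen and the cyclobutyl ring. Two bonds form, C8-C3 and N1-C5. C8-N4 drops to a single bond, and C3-C5 drops to a single bond. In the drawn product, C8, N4, N1, C5 and C3 make up a ring of five atoms.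

We take the saddle point and the minima on both sides as optimised at B3LYP-D3(BJ)/def2-SVP, and every other level here is a single point on those geometries. What does going to each other level do to the barrier? How high does the barrier stand at each level? And what does each level give for the reaction energy?

For the energies we now need, what follows is electronic energy at B3LYP-D3(BJ)/def2-SVP in the gas phase, with each barrier counted from the separated molecules, wherever nothing else is named. We take the dispersion term at the start of our list. At B3LYP-D3(BJ)/def2-SVP, in electronic energy, the D3(BJ) dispersion term lowers the barrier, counted from the separated molecules, by 9.9 kcal/mol. Next come three levels that share a functional, and we take their basis sets in turn. From B3LYP-D3(BJ)/def2-SVP to ωB97X-D/def2-SVP//B3LYP-D3(BJ)/def2-SVP the barrier, counted from the separated molecules, rises by 2.8 kcal/mol; both barriers are in electronic energy in the gas phase. With the next basis set, from B3LYP-D3(BJ)/def2-SVP to ωB97X-D/6-311+G(d,p)//B3LYP-D3(BJ)/def2-SVP the barrier, counted from the separated molecules, rises by 3.1 kcal/mol; both barriers are in electronic energy in the gas phase. With the third, from B3LYP-D3(BJ)/def2-SVP to ωB97X-D/def2-TZVP//B3LYP-D3(BJ)/def2-SVP the barrier, counted from the separated molecules, rises by 5.6 kcal/mol; both barriers are in electronic energy in the gas phase. For the remaining level, from B3LYP-D3(BJ)/def2-SVP to M06-2X/def2-TZVP//B3LYP-D3(BJ)/def2-SVP the barrier, counted from the separated molecules, rises by 5.3 kcal/mol; both barriers are in electronic energy in the gas phase.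

Now we write up the barriers themselves, keeping the same order of levels. Our list opens with an 11.8 kcal/mol barrier in electronic energy above the separated molecules at B3LYP-D3(BJ)/def2-SVP in the gas phase. Beside it we put a 21.7 kcal/mol barrier in electronic energy above the separated molecules at B3LYP/def2-SVP//B3LYP-D3(BJ)/def2-SVP in the gas phase. The calculation then gives a 14.6 kcal/mol barrier in electronic energy above the separated molecules at ωB97X-D/def2-SVP//B3LYP-D3(BJ)/def2-SVP in the gas phase. Next on the board stands a 14.9 kcal/mol barrier in electronic energy above the separated molecules at ωB97X-D/6-311+G(d,p)//B3LYP-D3(BJ)/def2-SVP in the gas phase. The third of that set comes out as a 17.4 kcal/mol barrier in electronic energy above the separated molecules at ωB97X-D/def2-TZVP//B3LYP-D3(BJ)/def2-SVP in the gas phase. The remaining level gives a 17.1 kcal/mol barrier in electronic energy above the separated molecules at M06-2X/def2-TZVP//B3LYP-D3(BJ)/def2-SVP in the gas phase.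

We turn to the two ends of the step, and we keep the order once more. Our list opens with a reaction energy of -36.1 kcal/mol in electronic energy between the separate, relaxed molecules of the two sides at B3LYP-D3(BJ)/def2-SVP in the gas phase. Beside it we put a reaction energy of -26.3 kcal/mol in electronic energy between the separate, relaxed molecules of the two sides at B3LYP/def2-SVP//B3LYP-D3(BJ)/def2-SVP in the gas phase. Then comes a reaction energy of -44.5 kcal/mol in electronic energy between the separate, relaxed molecules of the two sides at ωB97X-D/def2-SVP//B3LYP-D3(BJ)/def2-SVP in the gas phase. Next on the board stands a reaction energy of -44.0 kcal/mol in electronic energy between the separate, relaxed molecules of the two sides at ωB97X-D/6-311+G(d,p)//B3LYP-D3(BJ)/def2-SVP in the gas phase. The third of that set comes out as a reaction energy of -40.6 kcal/mol in electronic energy between the separate, relaxed molecules of the two sides at ωB97X-D/def2-TZVP//B3LYP-D3(BJ)/def2-SVP in the gas phase. The remaining level gives a reaction energy of -39.1 kcal/mol in electronic energy between the separate, relaxed molecules of the two sides at M06-2X/def2-TZVP//B3LYP-D3(BJ)/def2-SVP in the gas phase.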